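How much of the new ring is already in place when this step passes its transition state: `COC(=O)[N:7]=[N+:2]=[N-:6].FC[C:5]#[CH:8]>>COC(=O)[n:7]1[n:2][n:6][cH:8][c:5]1CF`? The step drawn here, read from left to right, is a 1,3-dipolar cycloaddition of an azide to an alkyne. Partner A is `COC(=O)[N:7]=[N+:2]=[N-:6]`, which bears N2, N6 and N7, and partner B is `[CH:8]#[C:5]CF`, which bears C5 and C8.

The three nitrogens of partner A form an open chain with N2 in the middle, and the drawing puts a formal positive charge on N2 and a formal negative charge on N6. N7, at the other end of the chain, carries the methyl ester group. Partner B has a carbon-carbon triple bond between C5 and C8. C8 is the terminal carbon and bears a hydrogen, while C5 bears the fluoromethyl group. The product holds a five-membered ring of three nitrogens and two carbons. Closing this ring takes two new bonds, N7-C5 and N6-C8, each joining one end of the nitrogen chain to one end of the triple bond. N2-N6, drawn as a double bond in partner A, and C5-C8 both end up as bonds within the ring. In the product, the ester group on N7 and the fluoromethyl group on C5 stand on neighbouring ring atoms.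

Several questions are open at this stage. Which pair of frontier orbitals lies closer in energy? Does the bond change take place in one stage or in two? How far has each new bond come at the transition state? How high is that point, and where does the step end?

Energies enter with the frontier orbitals. Energies are given in electronic energy at B3LYP-D3(BJ)/def2-SVP in the gas phase and a barrier is counted from the complex of the two partners, unless something else is named. Of the two pairings between the frontier orbitals of the partners, the gap from the HOMO of partner B to the LUMO of partner A, 6.3 eV, is smaller than the gap from the HOMO of partner A to the LUMO of partner B, 8.3 eV. On the path itself, along the path the bonds change in one stage. The optimised saddle point has lengths of 2.23 Å for N7-C5 and 2.12 Å for N6-C8 at the transition state. The product end offers the comparison, with an N7-C5 distance of 1.38 Å at the product end of the path and an N6-C8 distance of 1.37 Å.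

For the progress of each bond, the charges are IAO charges and the bond orders are of Wiberg's kind, in the IAO basis. In these terms, the bond order of N6-C8 at the transition state, 0.33, is larger than that of N7-C5, 0.24. N7-C5 stands at 20% of its change in bond order at the transition state, and N6-C8 stands at 25% of its change in bond order. The two forming bonds show a synchronicity of 0.89 at the transition state. Within the partners themselves, the saddle point has a bond order of 2.16 for N2-N6 at the transition state and a bond order of 2.53 for C5-C8. On average the two forming bonds stand at 23% of their change in bond order, and this is an early transition state.

The remaining questions concern energy. For the climb to the saddle point, the calculation gives a barrier of 18.0 kcal/mol in electronic energy above the complex of the two partners at B3LYP-D3(BJ)/def2-SVP in the gas phase. The computed step ends with a reaction energy of -63.8 kcal/mol in electronic energy between the minima at the two ends of the path at B3LYP-D3(BJ)/def2-SVP in the gas phase.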